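The forecaster saw the structures, the bonds that change, the level and the medium. It saw no number of the calculation. The step as drawn is `C[C:7](C)([C:8](N)=O)[CH2:1]N>>C[C:7](C)=[CH:1]N.N[CH:8]=O`.

What can be read off these structures? In the reactant, C7 carries two methyl groups, the amide carbon C8 and C1. C1 carries an amino group and H1. C8 and H1 are not bonded to each other in the reactant. They sit on neighbouring carbons, so H1 has to cross from C1 to C8. One bond forms, C8-H1, and two break, C1-H1 and C7-C8. C7-C1 rises to a double bond. The step thus makes two molecules from one: `C[C:7](C)=[CH:1]N` and `N[CH:8]=O`. The transition state has the reacting atoms in a ring of four atoms, namely C1, C7, C8 and H1.

How high should the barrier be? The forecaster reasoned that a four-centre transfer of hydrogen would be orbitally unfavourable and costly. It reasoned that H1 would leave C1 with hydride character. The amino group on C1 should then donate into the positive charge expected there and lower the cost. The two methyl groups on C7 should help the developing double bond. The nitrogen of the amide should blunt the electrophilicity of the carbonyl and work against the transfer. The forecaster concluded that these groups would temper the cost without rescuing the step.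

What should the transition state look like? The forecaster judged the step to be endothermic overall, since a carbon-carbon bond and a carbon-hydrogen bond would be traded for a pi bond and a new carbon-hydrogen bond. It concluded that the transition state should resemble the products. C7-C8 should be stretched a long way at that point, and C8-H1 should already be close to its final length. The forecaster concluded that the transition state would be late.

So how high is the barrier? One convention covers the energies from here on: the level is M06-2X/def2-TZVP//B3LYP-D3(BJ)/def2-SVP in the gas phase and the energies are given in electronic energy, unless something else is named; a barrier is counted from the minimum at the reactant end of the path. The calculation gives an 81.6 kcal/mol barrier in electronic energy above the minimum at the reactant end of the path at M06-2X/def2-TZVP//B3LYP-D3(BJ)/def2-SVP in the gas phase. The blind forecast of 74.0 kcal/mol for the barrier in electronic energy above the minimum at the reactant end of the path at M06-2X/def2-TZVP//B3LYP-D3(BJ)/def2-SVP in the gas phase came out 7.6 kcal/mol too low.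

What does the whole step cost? The two ends of the path are separated by a reaction energy in electronic energy between the minima at the two ends of the path at M06-2X/def2-TZVP//B3LYP-D3(BJ)/def2-SVP in the gas phase that comes to 22.1 kcal/mol.

Next comes the geometry, one bond at a time. The new bond settles at C8-H1 at 1.12 Å at the product end of the path, and the optimised structure has C8-H1 at 1.28 Å at the transition state. The forecast of 1.35 Å for C8-H1 came out 0.07 Å too long, which counts as a hit.

For the carbon-carbon bond that breaks, the computed path has C7-C8 at 1.55 Å at the reactant end of the path and C7-C8 at 1.59 Å at the transition state. The forecast of 2.15 Å for C7-C8 came out 0.56 Å too long.

The remaining bond is the one that H1 leaves, with C1-H1 at 1.10 Å at the reactant end of the path and C1-H1 at 1.82 Å at the transition state.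

Which atoms carry the motion across the saddle point? That motion appears as a single imaginary frequency of 810i cm-1. C1-H1 makes up 67% of the stretching of the three forming and breaking bonds in the imaginary mode, and C8-H1 makes up 31% of the stretching of the three forming and breaking bonds in the imaginary mode. C7-C8 makes up 2% of the stretching of the three forming and breaking bonds in the imaginary mode.

How are the changes spread along the path? For this question and the next, bond orders are Wiberg bond orders in the IAO basis and charges are IAO charges, at B3LYP-D3(BJ)/def2-SVP. Along the path the bonds change in one stage. Along the path C1-H1 and C8-H1 change together, and along the path C7-C8 lags behind C1-H1.

How far has each bond come at the top of the climb? The optimised structure has C8-H1 with a bond order of 0.63 at the transition state, C1-H1 with a bond order of 0.20 and C7-C8 with a bond order of 0.85. Between the two carbons of the new double bond stands C7-C1 with a bond order of 0.99. C8-H1 has made 71% of its change in bond order, and C1-H1 has made 79% of its change in bond order. C7-C8 has made 7% of its change in bond order. On average the three forming and breaking bonds stand at 52% of their change in bond order. The blind forecast that the transition state would be late does not hold: this is a central transition state.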